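This case concerns one neutral open-chain species that closes on itself, drawn as `CS[C:9]([N-:3][N+:8]#[C:5]C)=[O:2]>>CS[c:9]1[n:3][n:8][c:5](C)[o:2]1`. The groups on the reacting atoms can be read off directly. A methyl group sits on C5, and C5 is joined by a triple bond to N8, which carries the formal positive charge. N8 is bonded to N3, which carries the formal negative charge. N3 is bonded to C9, the carbonyl carbon, and C9 bears O2 as its carbonyl oxygen and a methylthio group through sulfur. Read along its backbone, the reactant is thus a chain of five atoms, C5, N8, N3, C9 and O2, with a carbon at one end and an oxygen at the other. The methyl group therefore sits on one end of that chain, and the methylthio group sits next to the other end.

Joining the two ends closes a five-membered ring, and that ring is the product `CS[c:9]1[n:3][n:8][c:5](C)[o:2]1`. Every atom of the reactant is present in the product, so nothing is lost and the step is an isomerisation. The product has two adjacent nitrogen atoms and one oxygen atom in its ring, and that oxygen lies between the two ring carbons. One of those carbons keeps the methyl group and the other keeps the methylthio group. C5-O2 forms, and it is the one new bond of the step; no bond breaks. The carbonyl double bond gives way to a single bond within the ring, the triple bond at C5 gives way to a double bond, and a double bond appears between N3 and C9. The formal charges on the two nitrogens are gone in the product, which is drawn with none.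

No structure was relaxed in a solvent: each number there rests on single points at the gas-phase geometries and is set against the gas phase; energies are electronic, at B3LYP-D3(BJ)/def2-SVP, the barrier counted from the minimum at the reactant end of the path; 0.5 kcal/mol or less counts as about the same. The calculation assigns the closure a barrier of 7.7 kcal/mol in the gas phase. The conductor-like model raises the barrier by 2.1 kcal/mol in acetonitrile and raises it by 1.1 kcal/mol in toluene. SMD raises the barrier by 2.2 kcal/mol in acetonitrile and raises it by 1.7 kcal/mol in toluene. The two continuum models part most for toluene: SMD gives a barrier 0.6 kcal/mol higher than the conductor-like model. Charges are IAO charges. The labelled atoms are C5, the carbon bearing the methyl group, N8 and N3, the two chain nitrogens, C9, the carbon bearing the methylthio group, and O2, the carbonyl oxygen; at these atoms C5-O2 forms, N3-C9 gains double-bond character, C5-N8 drops to a double bond and C9-O2 drops to a single bond. At the transition state the labelled atoms bear about as much charge, signs aside, as at the reactant end of the path. Take 100 steps computed alike whose labelled atoms bear about as much charge, signs aside, at the transition state: acetonitrile in the conductor-like model lowers the barrier in 46 of them, leaves it about the same in 36 and raises it in 18; this step is among the 18 with the higher barrier; in SMD acetonitrile raises this step's barrier.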